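Let us put the two partners on the whiteboard and read them as they are drawn. One is `Br[C:9]#[N+:7][O-:4]`: three atoms in a row, with bromine on C9, a formal positive charge on N7 and a formal negative charge on O4. The other is `C=CC(=O)[CH:3]=[CH2:8]`: a ketone with a vinyl group on each side of its carbonyl carbon. We label only one of these vinyl groups. C3 is the carbon next to the carbonyl group, and C8 is the methylene end.

The product is `C=CC(=O)[C@@H:3]1[O:4][N:7]=[C:9](Br)[CH2:8]1`. Here C9-C8 forms and O4-C3 forms, so a ring closes. As drawn, that ring has five members: C3, O4, N7, C9 and C8. The bromine stays on C9, and the acyl group with the untouched vinyl group stays on C3. The triple bond C9-N7 drops to a double bond, and C8-C3 drops to a single bond. At the transition state the reacting atoms form a ring of five atoms, and the ketone's carbonyl group is s-cis to the reacting double bond C8-C3.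

What is open, then? How high is the barrier? Where on the path does the transition state lie? Do the two new bonds change together, or one after the other? And where do the atoms stand near the product end?

We need two conventions before we walk the path. For what we call bond order and charge, the bond orders are of Wiberg's kind, in the IAO basis and the charges are IAO charges. For the energies, unless something else is named, an energy here is an electronic energy at B3LYP-D3(BJ)/def2-SVP in the gas phase, and a barrier is counted from the complex of the two partners.

Now we go along from the reactant end and stop close to the top of the profile. There we look at the two gaps that must close, the one between the bromine-bearing carbon and the methylene end, and the one between the oxygen and the carbon next to the carbonyl group. In the calculation, 24% into the stretch of the path in which the bonds change, the electronic energy at B3LYP-D3(BJ)/def2-SVP in the gas phase stands at 8.1 kcal/mol above the complex of the two partners; C9-C8 is 2.25 Å long (bond order 0.25), O4-C3 is 2.50 Å long (0.14).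

Where exactly is the saddle point? We find that the transition state lies at 26% of the stretch of the path in which the bonds change. The climb itself comes out as a barrier in electronic energy above the complex of the two partners at B3LYP-D3(BJ)/def2-SVP in the gas phase that comes to 8.1 kcal/mol. A single-point energy on the same geometries gives a barrier in electronic energy above the complex of the two partners at ωB97M-V/def2-TZVP//B3LYP-D3(BJ)/def2-SVP in the gas phase that comes to 11.6 kcal/mol.

Next comes the question of sequence. As for the two new bonds, along the path C9-C8 changes before O4-C3.

What remains is the product end of the stretch. We look again at the same two distances and their bond orders, and at the energy beside them. By the computed path, 98% into the stretch of the path in which the bonds change, the electronic energy at B3LYP-D3(BJ)/def2-SVP in the gas phase stands at 37.0 kcal/mol below the complex of the two partners; C9-C8 is 1.53 Å long (bond order 0.98), O4-C3 is 1.61 Å long (0.83).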